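In `C[C:5]#[N+:8][N-:3][C:6](c1ccncc1)=[O:4]>>C[c:5]1[n:8][n:3][c:6](-c2ccncc2)[o:4]1` the one bond to make is C5-O4, and no bond has to break. The step drawn here, read from left to right, is a ring closure of an N-acyl nitrile imine to a 1,3,4-oxadiazole. Reading the reactant along its chain: C5 carries a methyl group and is triple-bonded to N8, N8 carries a formal plus charge and is singly bonded to N3, N3 carries a formal minus charge and is singly bonded to C6, and C6 is double-bonded to O4. C6 also bears a pyridine ring, attached through the ring carbon para to the pyridine nitrogen. C5 and O4 stand at the two ends of that chain and belong to one molecule, so the new bond closes a ring. The product is a five-membered ring of C5, N8, N3, C6 and O4, drawn with no formal charges. In its Kekulé drawing C5-N8 is a double bond, where the reactant has a triple bond. N3-C6 rises to a double bond. C6-O4 drops to a single bond. The geometries are those optimised in the gas phase, and a solvent model enters by single-point energies on them; all barriers rest on electronic energies from B3LYP-D3(BJ)/def2-SVP; barriers are heights above the reactant at its lowest located minimum. In the gas phase this step's barrier is 7.1 kcal/mol; in a conductor-like polarizable continuum model of toluene it is 8.0 kcal/mol: the change of medium shifts the barrier by +0.9 kcal/mol. With 134 steps of this class counted, eight of ten shifts lie from +0.3 kcal/mol to +1.0 kcal/mol, around a median of +0.8 kcal/mol; this step belongs to those counted and lies within that span. Should a further step of the class come up, the estimate of the barrier in the conductor-like model of toluene is the value in the gas phase plus 0.8 kcal/mol; the margin that goes with the estimate is 0.5 kcal/mol (so far does the span reach from its median); that margin is on the change of medium alone; with 0.5 kcal/mol of margin on 0.8 kcal/mol, eight cases of ten share the sign of the shift, while its size runs from +0.3 kcal/mol to +1.0 kcal/mol. For the step at hand, 7.1 kcal/mol plus 0.8 kcal/mol gives 7.9 kcal/mol; in the conductor-like model of toluene the calculation finds 8.0 kcal/mol, so that 0.1 kcal/mol lies between the two, inside the margin; had nothing been added, 0.9 kcal/mol would lie between the two.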